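The forecaster's first thought, as I retell it: this should be a four-membered ring coming apart into an alkene and a ketene.

Let me lay out the structures for myself. The reactant is `C[C@@H:8]1[C:4](=O)[CH2:5][CH2:1]1`. It is a ring of four carbons. C4 carries the carbonyl oxygen. C8 carries the methyl group. C5 and C1 are the two methylene carbons. The products are `C[CH:8]=[CH2:1]` and `O=[C:4]=[CH2:5]`. So two ring bonds go. C8-C4 breaks. C1-C5 breaks. C8-C1 rises to a double bond, and C5-C4 rises to a double bond.

Now the forecaster's reasoning. The forecaster pictured the step in reverse, as a ketene adding to an alkene. It reasoned that the central ketene carbon, C4, should sit close to its alkene partner, C8. The forecaster argued that the in-plane carbonyl orbital of C4 takes part, and that this geometric demand would be strong. It weighed an alternative in which C8-C4 would stretch further, with the methyl group expected to stabilise C8. The forecaster judged the geometric demand to be the weightier point. C8-C4 was therefore expected to be the shorter of the two breaking bonds, and C1-C5 was expected to be much more stretched.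

On the barrier, the forecaster reasoned that relief of the ring would only partly pay for trading two sigma bonds for two pi bonds. It thought the methyl group would help slightly in general, but that here it should sit on a carbon that gains little from it. The forecaster assumed that the functional tends to give somewhat high barriers, and it guessed accordingly.

On the look of the transition state, the forecaster pictured one bond nearly broken and the other only modestly stretched. From that it would call the transition state central.

That is the forecast. I turn to the calculation.

Bond orders (Wiberg, IAO basis) and IAO charges are ours, at B3LYP-D3(BJ)/def2-SVP on the geometries of the data set of Grambow, Pattanaik and Green, as is any energy named at that level. The saddle point and the energies at ωB97X-D3/def2-TZVP are that set's own: enthalpies in the gas phase, each side as the set optimised it, the molecules of a side together as one complex. The set checked that the motion of the imaginary mode fits the bonds that change, and it reports no path followed down from the saddle point.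

I begin with the bond next to the carbonyl group. The optimised structures have C8-C4 measuring 1.53 Å in the reactant and C8-C4 measuring 1.76 Å at the transition state. For this length, the forecast of 1.65 Å for C8-C4 came out 0.11 Å too short, which counts as a hit.

Next the bond between the two methylene carbons. Here I find C1-C5 measuring 1.55 Å in the reactant and C1-C5 measuring 2.39 Å at the transition state. The forecast of 2.35 Å for C1-C5 came out 0.04 Å too short, which counts as a hit.

I set the two side by side: C1-C5 at the transition state, 2.39 Å, is longer than C8-C4, 1.76 Å.

Lengths are one measure. Bond orders are another. At the saddle point the reacting atoms form a ring of four atoms, and I go round it. The two breaking bonds show a bond order of 0.57 for C8-C4 at the transition state and a bond order of 0.32 for C1-C5. The two other ring bonds show a bond order of 1.28 for C8-C1 and a bond order of 1.40 for C5-C4.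

How far has each breaking bond come? In shares of the change: C8-C4 has made 40% of its change in bond order, and C1-C5 has made 68% of its change in bond order. On average the two breaking bonds stand at 54% of their change in bond order. On where that places the saddle point: the blind forecast that the transition state would be central holds: this is a central transition state.

A look at the charges on the ketene carbons. C5 carries a charge of -0.32 e on C5 in the reactant and a charge of -0.39 e on C5 at the transition state. C4 carries a charge of 0.39 e on C4 in the reactant and a charge of 0.34 e on C4 at the transition state.

Now the energies. The step comes with a reaction energy of 22.8 kcal/mol. For the way back there is a reverse barrier above the products' complex that comes to 33.4 kcal/mol. The forward climb is a barrier above the reactant that comes to 56.2 kcal/mol. Against that number, the blind forecast of 54.0 kcal/mol for the barrier came out 2.2 kcal/mol too low.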